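For the step `Fc1ccccc1[C:3]#[N+:7][S-:5].C[Se][CH:6]=[CH2:9]>>C[Se][C@H:6]1[C:3](c2ccccc2F)=[N:7][S:5][CH2:9]1`, how high is the barrier at each level of theory, and how far does each number differ from the number at the level of the geometry?

The bonds to be made are C3-C6 and S5-C9. No bond is drawn as breaking outright. C3-N7 is drawn triple on the left and double on the right, and C6-C9 drops to a single bond. In `Fc1ccccc1[C:3]#[N+:7][S-:5]`, C3 carries the fluorophenyl group, N7 bears a positive formal charge and S5 a negative one. In `[CH2:9]=[CH:6][Se]C`, C6 carries the selenium and C9 is a methylene end. The new bonds tie these two ends together, and `C[Se][C@@H]1CSN=C1c1ccccc1F` is a ring of five atoms with no formal charges left. The step drawn here, read from left to right, is a 1,3-dipolar cycloaddition of a nitrile sulfide to an alkene.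

The saddle point and the minima on both sides were optimised at B3LYP-D3(BJ)/def2-SVP in the gas phase, and every other level is a single point on those geometries. What barrier belongs to the saddle point at each level? What reaction energy goes with each? How far does each barrier stand from the one at the geometry's own level?

Throughout, barriers are counted from the separated molecules; unless something else is named they are given in electronic energy, in the gas phase, at B3LYP-D3(BJ)/def2-SVP. The reference figure is a barrier of 4.8 kcal/mol in electronic energy above the separated molecules at B3LYP-D3(BJ)/def2-SVP in the gas phase. The first single point gives a barrier of 7.9 kcal/mol in electronic energy above the separated molecules at B3LYP-D3(BJ)/def2-TZVP//B3LYP-D3(BJ)/def2-SVP in the gas phase. A second, with another functional on that same basis set, comes to a barrier of 9.4 kcal/mol in electronic energy above the separated molecules at ωB97M-V/def2-TZVP//B3LYP-D3(BJ)/def2-SVP in the gas phase. The third, with yet another functional on the original basis set, yields a barrier of 9.3 kcal/mol in electronic energy above the separated molecules at ωB97X-D/def2-SVP//B3LYP-D3(BJ)/def2-SVP in the gas phase.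

Now the reaction energies, level by level in the same order. The calculation starts from a -47.0 kcal/mol reaction energy in electronic energy between the separate, relaxed molecules of the two sides at B3LYP-D3(BJ)/def2-SVP in the gas phase. Next comes a -42.9 kcal/mol reaction energy in electronic energy between the separate, relaxed molecules of the two sides at B3LYP-D3(BJ)/def2-TZVP//B3LYP-D3(BJ)/def2-SVP in the gas phase. The third entry is a -53.7 kcal/mol reaction energy in electronic energy between the separate, relaxed molecules of the two sides at ωB97M-V/def2-TZVP//B3LYP-D3(BJ)/def2-SVP in the gas phase. The fourth is a -52.3 kcal/mol reaction energy in electronic energy between the separate, relaxed molecules of the two sides at ωB97X-D/def2-SVP//B3LYP-D3(BJ)/def2-SVP in the gas phase.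

That leaves the shifts of the barrier against the geometry's own level. In the first shift only the basis set differs, and in electronic energy in the gas phase, the change from B3LYP-D3(BJ)/def2-SVP to B3LYP-D3(BJ)/def2-TZVP//B3LYP-D3(BJ)/def2-SVP raises the barrier, counted from the separated molecules, by 3.2 kcal/mol. The second involves functional and basis set at once, and in electronic energy in the gas phase, the change from B3LYP-D3(BJ)/def2-SVP to ωB97M-V/def2-TZVP//B3LYP-D3(BJ)/def2-SVP raises the barrier, counted from the separated molecules, by 4.6 kcal/mol. The third involves a different functional on the original basis set, and in electronic energy in the gas phase, the change from B3LYP-D3(BJ)/def2-SVP to ωB97X-D/def2-SVP//B3LYP-D3(BJ)/def2-SVP raises the barrier, counted from the separated molecules, by 4.5 kcal/mol.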